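Bonds to make and break in `[H]/[C-:4]=[N+:6](/O)[C:8](C)(C)N>>C[C:8](C)(N)/[CH:4]=[N:6]\O`: C8-C4 forms, C8-N6 breaks. The steps classed with this one are steps that start from one molecule, taken from a public data set and computed anew; they share one pattern of bonds with it: a carbon-carbon bond forms and a carbon-nitrogen bond breaks. The class takes in which changing bonds share an atom and leaves out all else in a structure; in size the members go up to 10 non-hydrogen atoms.

One molecule stands on each side of the arrow, and both are neutral overall. The reactant is an open chain built around a double bond between C4 and N6, and the drawing puts charges on that double bond: C4 has a formal negative charge, N6 a formal positive one. C4 bears one hydrogen and has N6 as its other neighbour. N6 has three neighbours: C4, C8 and the oxygen of a hydroxyl group. C8 carries two methyl groups and an amino group, and its fourth bond is the one to N6. As drawn, the hydrogen on C4 and the hydroxyl group on N6 stand on opposite sides of the double bond. In the step, C8 with its three groups changes partner, from N6 to C4. The product is an uncharged oxime: C4 now bears C8 and its hydrogen, N6 bears the hydroxyl group as its one substituent, and the formal charges are gone. C8 and the hydroxyl group stand on the same side of the double bond in this product.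

Geometries from B3LYP-D3(BJ)/def2-SVP; on them electronic energies in the gas phase, barriers from the minimum at the reactant end of the path. From M06-2X/def2-TZVP to ωB97M-V/def2-TZVP this step's barrier goes from 47.4 kcal/mol to 45.4 kcal/mol: by -2.0 kcal/mol. For that change the class's median is -0.4 kcal/mol over 155 steps computed alike; eight of ten lie between -1.3 kcal/mol and +1.2 kcal/mol; this step lies under the lower end of that span. A small median move, -0.4 kcal/mol: the allowance is what to mind; for a next step computed alike expect the barrier at ωB97M-V/def2-TZVP within 1.6 kcal/mol of its barrier at M06-2X/def2-TZVP plus the class's median: the sum lay that near in eight of ten or more of the steps counted. Taken as it is, this step's barrier at M06-2X/def2-TZVP misses the one at ωB97M-V/def2-TZVP by 2.0 kcal/mol; with the median added it reads 47.0 kcal/mol and misses by 1.6 kcal/mol: within the allowance; that allowance is the span's longer side from the median: a step can lie beyond the end nearer the median and within the allowance. This step is one of the 155 steps counted.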